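For the step `C/[N+:5]([CH2-:1])=[CH:7]/c1ccc(F)cc1.CS[C:2]#[CH:4]>>CS[C:2]1=[CH:4][C@@H:7](c2ccc(F)cc2)[N:5](C)[CH2:1]1`, which bonds have to be made and broken, and what stands on each side?

C7-C4 and C1-C2 are the two bonds to be made. Every pair of atoms bonded on the left is still bonded on the right, and none has to be broken outright. The step drawn here, read from left to right, is a 1,3-dipolar cycloaddition of an azomethine ylide to an alkyne.

The left side holds two molecules. The first is the ylide, whose reacting ends are the methylene carbon C1, with a formal negative charge, and the carbon C7, joined to N5 by a double bond; N5 carries the formal positive charge and a methyl group. The group on C7 is a para-fluorophenyl ring, and C7 also holds one hydrogen. The second molecule is a terminal alkyne: C2 and C4 share a triple bond, C2, the partner of C1, carries a methylthio group, and C4, the partner of C7, carries a hydrogen.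

The right side holds one uncharged molecule with a ring of five atoms, made up of N5, C1, C2, C4 and C7. In it C7-N5 drops to a single bond, and C4-C2 drops to a double bond, the one double bond of the ring. The formal charges of the ylide are absent from this molecule. C7 is now a stereocentre, drawn with one configuration.

The class is one in which two molecules become one; a reaction energy here is the product side's energy less the reactant side's, taken between the separate, relaxed molecules of the two sides; energies, geometries and harmonic frequencies alike come from B3LYP-D3(BJ)/def2-SVP, gas phase. In electronic energy the reaction energy is -84.5 kcal/mol, with zero-point energy -79.8 kcal/mol: this step's correction comes to +4.7 kcal/mol. Zero-point energy is what vibrations hold even at absolute zero; two molecules end as one, so free motion has turned into further vibrations, and the product side holds more zero-point energy. Over all 22,029 computed steps in which two molecules become one, whatever their class, none larger than 28 non-hydrogen atoms, the median of the corrections is +4.5 kcal/mol and four in five fall between +3.4 kcal/mol and +5.6 kcal/mol; for a similar step of a class not counted here: add 4.5 kcal/mol to its electronic reaction energy; margin 1.1 kcal/mol. That margin comes from the classes counted, most of them cycloadditions, and holds less often outside them. Narrowed to this class (482 counted steps) the median correction is +4.8 kcal/mol and four in five fall between +4.2 kcal/mol and +5.8 kcal/mol; this step lies inside that range. The reaction energy with zero-point energy of a further step of this class is estimated by its electronic reaction energy plus 4.8 kcal/mol, the margin being 1.0 kcal/mol, as far as that range reaches from the median; a margin here is on the correction alone, not on the reaction energy's own accuracy. For this step the coarser estimate is -80.0 kcal/mol, the computed value -79.8 kcal/mol: 0.2 kcal/mol away, inside the coarser rule's margin of 1.1 kcal/mol. By the class's median, -84.5 kcal/mol plus 4.8 kcal/mol, the estimate for this step is -79.7 kcal/mol: a gap of 0.1 kcal/mol to the computed -79.8 kcal/mol, inside the class's margin of 1.0 kcal/mol; here the class's rule comes nearer.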